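Take the step as drawn and read it for the groups on and next to its reacting atoms: `C[C:9](=O)[NH:6]C[C:1](N)=[O:3]>>C[C:9](=O)[O:3][C@:1]1(N)C[NH:6]1`. The class of this step gathers steps that start from one molecule, drawn from two public data sets and recomputed at one level, in each of which, as here, a carbon-nitrogen bond forms, a carbon-oxygen bond forms, a carbon-nitrogen bond breaks and a carbon-oxygen double bond becomes a single bond. The class takes in which changing bonds share an atom and leaves out all else in a structure; in size the members go up to 9 non-hydrogen atoms. What is the molecule? It is one open chain with two amide groups, joined through a single methylene carbon. What sits at the reacting atoms? At one end of the chain, C9 is an acetyl carbon: it bears a methyl group, a doubly bonded oxygen and N6. N6 bears a hydrogen and the methylene carbon as well. On the far side of that methylene stands C1, which bears an unsubstituted amino group and the doubly bonded O3. What has to change? N6-C1 forms, and C9-O3 forms. N6-C9 breaks, and C1-O3 drops to a single bond. Each of the four reacting atoms has a part in two of these changes, and at the saddle point N6, C1, O3 and C9 form a ring of four atoms. What is new in the product? It holds a ring of three atoms, made up of C1, the methylene carbon and N6. C1 now bears the amino group and O3, O3 links it to the acetyl carbon C9, and N6, with its hydrogen, is the ring nitrogen. Both barriers count from the minimum at the reactant end of the path, at B3LYP-D3(BJ)/def2-SVP in the gas phase, with geometries and harmonic frequencies of that level; in this class one molecule passes through the saddle point. A barrier with zero-point energy is the electronic barrier plus the change in the energy that vibrations retain at absolute zero. -1.6 kcal/mol: that is the correction of this step, whose barrier is 79.3 kcal/mol in electronic energy and 77.7 kcal/mol with zero-point energy. In the 104 steps counted for this class the median correction is -1.8 kcal/mol, four in five from -3.2 kcal/mol to -0.8 kcal/mol; this step's correction lies inside that range. For a further step of the class: its electronic barrier less 1.8 kcal/mol, margin 1.4 kcal/mol: enough in at least four of five counted steps. What the median correction gives here, 77.5 kcal/mol, misses the computed 77.7 kcal/mol by 0.2 kcal/mol: inside the margin.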